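Let's read this one together, straight from the drawing: `C[CH:7](C)[N+:6](O[O-:4])=[CH2:1]>>C[CH:7](C)[O:4]O[N:6]=[CH2:1]`. What sits on the reacting atoms? N6 carries the positive charge and three groups: a methylene end, C1, joined by a double bond; an isopropyl group, joined through C7; and a chain of two oxygens ending at O4, which carries the negative charge. In this step a carbon-oxygen bond forms and a carbon-nitrogen bond breaks; the steps of its class, steps that start from one molecule, taken from a public data set and computed anew, all share this pattern of bonds between the same elements. The class takes in which changing bonds share an atom and leaves out all else in a structure; in size the members go up to 10 non-hydrogen atoms. Now take the step itself. Which carbon changes its partner? It is C7, the carbon of the isopropyl group that bears one hydrogen and two methyl groups. Which bonds are involved? The bond C7-N6 breaks and the new bond C7-O4 forms. One oxygen without a label lies between N6 and O4, so C7 passes from one end of a three-atom chain to the other. You are looking at one molecule rearranging: nothing comes in from outside, and nothing departs. And what is new in the product? O4 now bears the isopropyl group, N6 bears the methylene end and the unlabelled oxygen alone, and neither atom carries a formal charge any more. Electronic energies in the gas phase, barriers from the minimum at the reactant end of the path; both levels on geometries from B3LYP-D3(BJ)/def2-SVP. This step's barrier is 34.8 kcal/mol at M06-2X/def2-TZVP and 31.6 kcal/mol at ωB97M-V/def2-TZVP: it moves by -3.2 kcal/mol. In its class, 145 steps computed alike, the same change comes to -2.1 kcal/mol in the median and to between -3.2 kcal/mol and +0.1 kcal/mol in eight of ten: this step lies at the lower edge of that span. The class's median move, -2.1 kcal/mol, is smaller than the allowance, so it is the allowance that counts; for a next step computed alike expect the barrier at ωB97M-V/def2-TZVP within 2.2 kcal/mol of its barrier at M06-2X/def2-TZVP plus the class's median: eight of ten or more of the counted steps lay inside. With nothing added this step's barriers at M06-2X/def2-TZVP and at ωB97M-V/def2-TZVP lie 3.2 kcal/mol apart; adding the median gives 32.7 kcal/mol and leaves 1.1 kcal/mol: within the allowance. The 145 steps counted include this step.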